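`Cl[C:6]([CH:4]=[CH2:7])=[CH2:2].COC(=O)[C:5](Cl)=[CH2:1]`

Let us draw the ring in which the bonds change: C1, C2, C6, C4, C7 and C5, six reacting atoms closed into a ring at the saddle point, endo, with the diene s-cis. The diene is `Cl[C:6]([CH:4]=[CH2:7])=[CH2:2]`, with chlorine on C6; its ends are C2 and C7. The alkene is `COC(=O)[C:5](Cl)=[CH2:1]`, where C5 bears both a chlorine and the ester group and C1 is a plain methylene end. We read the changes off the drawing. C7-C5 forms and C2-C1 forms. C7-C4, C6-C2 and C5-C1 each drop to a single bond, and C4-C6 rises to a double bond. What comes out is `COC(=O)[C@:5]1(Cl)[CH2:7][CH:4]=[C:6](Cl)[CH2:2][CH2:1]1`, a cyclohexene in which C5 is a stereocentre.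

The saddle point and the minima on both sides were optimised at B3LYP-D3(BJ)/def2-SVP in the gas phase, and every other level here is a single point on those structures. Before we write any energy on the board we fix the convention: barriers are counted from the separated molecules; unless something else is named they are given in electronic energy, in the gas phase, at B3LYP-D3(BJ)/def2-SVP.

How high is the climb from the two separated molecules to this six-membered arrangement? The geometry's own level yields a 9.1 kcal/mol barrier in electronic energy above the separated molecules at B3LYP-D3(BJ)/def2-SVP in the gas phase. And how far below the starting molecules does the cyclohexene lie? For that we have a reaction energy in electronic energy between the separate, relaxed molecules of the two sides at B3LYP-D3(BJ)/def2-SVP in the gas phase that comes to -50.3 kcal/mol.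

Now we keep the basis set and take the level whose name lacks the dispersion term. What does the same step cost there? The single points give an 18.9 kcal/mol barrier in electronic energy above the separated molecules at B3LYP/def2-SVP//B3LYP-D3(BJ)/def2-SVP in the gas phase. Put side by side, set against B3LYP-D3(BJ)/def2-SVP, B3LYP/def2-SVP//B3LYP-D3(BJ)/def2-SVP raises the barrier, counted from the separated molecules, by 9.8 kcal/mol, both in electronic energy in the gas phase. For the product side this level has a reaction energy in electronic energy between the separate, relaxed molecules of the two sides at B3LYP/def2-SVP//B3LYP-D3(BJ)/def2-SVP in the gas phase that comes to -41.2 kcal/mol.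

Next we return to the first functional's name and change the basis set. Which number do we write for the barrier now? We find a 9.1 kcal/mol barrier in electronic energy above the separated molecules at B3LYP-D3(BJ)/6-31G(d)//B3LYP-D3(BJ)/def2-SVP in the gas phase. Alongside it stands a reaction energy in electronic energy between the separate, relaxed molecules of the two sides at B3LYP-D3(BJ)/6-31G(d)//B3LYP-D3(BJ)/def2-SVP in the gas phase that comes to -50.4 kcal/mol. As for the shift, set against B3LYP-D3(BJ)/def2-SVP, B3LYP-D3(BJ)/6-31G(d)//B3LYP-D3(BJ)/def2-SVP moves the barrier, counted from the separated molecules, by 0.0 kcal/mol, which counts as about the same, both in electronic energy in the gas phase.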